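`C=[CH:8][CH:4]([OH:5])[NH2:10].O=[C:6]=[NH:7]`

On C4 of `C=[CH:8][CH:4]([NH2:10])[OH:5]` sit a hydroxyl group, an amino group, one hydrogen and a vinyl group, which is attached through C8; C8 bears one hydrogen and a double bond to a terminal methylene carbon. In `[NH:7]=[C:6]=O`, which is isocyanic acid, C6 bears a doubly bonded oxygen and a double bond to N7, and N7 bears one hydrogen. The reaction as drawn is `C=[CH:8][CH:4]([OH:5])[NH2:10].O=[C:6]=[NH:7]>>[O:5]=[CH:4][NH2:10].C=[CH:8][C:6](=O)[NH2:7]`.

A class here gathers steps in which the same bonds change; in this step a carbon-carbon bond forms, a hydrogen-nitrogen bond forms, a carbon-carbon bond breaks, a hydrogen-oxygen bond breaks, a carbon-oxygen single bond becomes a double bond and a carbon-nitrogen double bond becomes a single bond; its fellow members are steps that start from two molecules, from a public data set, recomputed here. Membership goes by the changing bonds and by which of them share an atom, not by what else the molecules bear; the largest member has 10 non-hydrogen atoms.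

Which carbon gives up the vinyl group, and which takes it? C4 gives it up, as C4-C8 breaks. C6 takes it, as C8-C6 forms.

Where does the hydroxyl hydrogen end up? It ends up on N7: O5-H5 breaks and H5-N7 forms.

What becomes of the bonds from C4 to O5 and from C6 to N7? C4-O5 rises to a double bond. N7-C6 drops to a single bond.

Which atoms make up the ring at the saddle point? C4, C8, C6, N7, H5 and O5 form a ring of six atoms, and N10 lies outside it.

What is new in the products? They are formamide, `[NH2:10][CH:4]=[O:5]`, and acrylamide, `C=[CH:8][C:6]([NH2:7])=O`. C4 now bears a doubly bonded O5, the amino group of N10 and one hydrogen. C6 now bears the vinyl group, a doubly bonded oxygen and N7, which has become an amino group holding the former H5.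

B3LYP-D3(BJ)/def2-SVP for energies, geometries and harmonic frequencies alike, ideal gases at 298.15 K and 1 atm each; in this class two molecules meet at the saddle point, and barriers count from the separated molecules. Three terms lead from the electronic barrier to the free energy of activation: zero-point energy, thermal enthalpy, and minus the temperature times the entropy, each as a change. This step has an electronic barrier of 36.3 kcal/mol; in free energy it stands at 49.1 kcal/mol: a correction of +12.8 kcal/mol. Taken alone the entropy term amounts to +13.2 kcal/mol; joining two freely moving molecules into one unit at the saddle point trades translation and rotation for vibration. The class is counted over 129 steps: their median correction is +11.1 kcal/mol, and four in five of them fall between +9.9 kcal/mol and +12.4 kcal/mol; the step told here lies over that range. Adding 11.1 kcal/mol to the electronic barrier of each of these steps gave the one in free energy to within 1.3 kcal/mol in at least four cases in five: the margin to keep. 36.3 kcal/mol plus 11.1 kcal/mol makes 47.4 kcal/mol; computed: 49.1 kcal/mol; the gap, 1.7 kcal/mol, lies outside the margin. This step's electronic barrier is better taken from ωB97M-V/def2-TZVP, which on the same geometries gives 47.0 kcal/mol.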